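How does the step `C/[CH:2]=[CH:1]\CO.N#Cc1ccc([C:5](=[O:7])[O:3][OH:6])cc1>>C[C@H:2]1[C@@H:1](CO)[O:6]1.N#Cc1ccc([C:5]([OH:7])=[O:3])cc1` run, bond by bond, and how high is its barrier?

On the alkene, C2 carries a methyl group and C1 a hydroxymethyl group, and the two carbons are joined by the double bond. On the other partner, O6 carries H6 and is joined to O3, which is joined to the carbonyl carbon C5 with its carbonyl oxygen O7. C5 stands on a benzene ring with a cyano group para to it. As drawn, C2-O6 and C1-O6 form and close a ring on O6; H6-O7 forms; O6-H6 and O6-O3 break. The step drawn here, read from left to right, is an epoxidation of an alkene by a peracid (the Prilezhaev reaction).

The forecaster expected all the drawn bond changes to run through one transition state, in a single stage. The methyl group on C2 should make the double bond somewhat more nucleophilic. The cyano group should weaken the peroxide bond and so lower the barrier. The forecaster judged the height of the barrier from these two effects. The forecaster expected O6-O3 to stretch while H6 would stay on O6. It reasoned that the transfer of H6 to O7 would complete only after O6 had committed to the alkene, so that O6-O3 would change before H6-O7. The forecaster argued that trading a weak peroxide bond for two strong carbon-oxygen bonds would release much energy and make the transition state early.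

Now to the calculation. Unless something else is named, barriers are counted from the complex of the two partners and given in electronic energy, in the gas phase, at B3LYP-D3(BJ)/def2-SVP. Further, by bond order is meant the Wiberg bond order in the IAO basis.

O6 is the atom to watch, in its contacts with C1, C2, H6 and O3: once 4% of the stretch of the path in which the bonds change lies behind, the electronic energy at B3LYP-D3(BJ)/def2-SVP in the gas phase has come to 8.1 kcal/mol above the complex of the two partners; C2-O6 measures 2.46 Å (bond order 0.06), C1-O6 measures 2.45 Å (0.06), H6-O7 measures 1.74 Å (0.10), O6-H6 measures 1.00 Å (0.74), O6-O3 measures 1.50 Å (0.88).

Where does the transition state lie? The transition state is reached at 36% of the stretch of the path in which the bonds change. The blind forecast that the transition state would be early holds: at the transition state the several forming and breaking bonds stand, on average, at 24% of their change in bond order; under 40% counts as early and over 60% as late, so it is early; the per cent of the stretch measures something else, the place on the way. As to the shape of the path, the blind forecast that the path would run in one stage holds: the path has a single stage.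

Do the bonds change together or one after the other? The forecast that O6-O3 would change before H6-O7 along the path holds: along the path O6-O3 changes before H6-O7. O6-O3 is half changed at 40% of the stretch of the path in which the bonds change, and H6-O7 is half changed at 85% of that stretch.

Which bonds move as pairs? Along the path C1-O6 and C2-O6 change together, and along the path H6-O7 and O6-H6 change together.

How high is the barrier? The calculation arrives at a 22.5 kcal/mol barrier at ωB97M-V/def2-TZVP//B3LYP-D3(BJ)/def2-SVP in the gas phase, in electronic energy, above the complex of the two partners. Beside it stands a 14.4 kcal/mol barrier at B3LYP-D3(BJ)/def2-SVP in the gas phase, in electronic energy, above the complex of the two partners. The blind forecast of 13.0 kcal/mol for the barrier in electronic energy above the complex of the two partners at B3LYP-D3(BJ)/def2-SVP in the gas phase came out 1.4 kcal/mol too low, which counts as a hit.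

Turning to O6-O3 and H6-O7, once 73% of the stretch of the path in which the bonds change lies behind, the electronic energy at B3LYP-D3(BJ)/def2-SVP in the gas phase has come to 1.4 kcal/mol above the complex of the two partners; C2-O6 measures 1.81 Å (bond order 0.60), C1-O6 measures 1.79 Å (0.64), H6-O7 measures 1.51 Å (0.26), O6-H6 measures 1.10 Å (0.59), O6-O3 measures 2.14 Å (0.14). From the point at 73% of that stretch the energy has 65.3 kcal/mol yet to fall to the minimum at the product end of the path. The step has a reaction energy of -63.9 kcal/mol at B3LYP-D3(BJ)/def2-SVP in the gas phase, in electronic energy, between the minima at the two ends of the path.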